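Dimethylcarbamoyl member: `[N-:4]=[N+:2]=[O:3].CN(C)C(=O)[CH:5]=[CH2:9]>>CN(C)C(=O)[C@@H:5]1[N:4]=[N:2][O:3][CH2:9]1`

Cyclopropyl member: `[N-:4]=[N+:2]=[O:3].C1CC1[CH:5]=[CH2:9]>>C1CC1[C@@H:5]1[N:4]=[N:2][O:3][CH2:9]1`

Read from left to right, both reactions drawn here are of one class: each is a 1,3-dipolar cycloaddition of nitrous oxide to an alkene.

Same in both reactions: the dipole, nitrous oxide, a three-atom chain with N4 double-bonded to N2 and N2 double-bonded to O3, a positive formal charge on N2 and a negative one on N4. Same too: the reacting end of the alkene, a terminal methylene carbon C9 double-bonded to C5, with C5 holding one hydrogen and one substituent. In both, O3-C9 forms and N4-C5 forms; those are the two new bonds, and no bond breaks as drawn. O3-N2 drops to a single bond and C9-C5 drops to a single bond. N4-N2 is drawn double on both sides of the arrow.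

The one change is the group on C5, an atom that gains a bond; C9 carries hydrogens alone. In the dimethylcarbamoyl member that group is a carbonyl carbon bonded to C5, with its oxygen and a dimethylamino nitrogen attached. In the cyclopropyl member it is a three-membered carbon ring, joined to C5 through one ring carbon. Each product is a neutral five-membered ring running O3, C9, C5, N4, N2 and back to O3, with the group still on C5, now a ring carbon between N4 and C9.

The numbers compared are electronic energies in the gas phase; at 1.0 kcal/mol or less a gap counts as too close to call; either member's barrier starts from the separated molecules; one set of geometries, from B3LYP-D3(BJ)/def2-SVP, serves both levels.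

At B3LYP-D3(BJ)/def2-SVP the barrier is 21.1 kcal/mol for the dimethylcarbamoyl member and 24.8 kcal/mol for the cyclopropyl member, a gap of 3.7 kcal/mol with the dimethylcarbamoyl member as the lower.

The dimethylcarbamoyl member comes to a barrier of 24.3 kcal/mol at B3LYP-D3(BJ)/def2-TZVP, the cyclopropyl member to one of 27.7 kcal/mol: the dimethylcarbamoyl member has the lower one, by 3.4 kcal/mol.

The dimethylcarbamoyl member's barrier moves by +3.2 kcal/mol from B3LYP-D3(BJ)/def2-SVP to B3LYP-D3(BJ)/def2-TZVP, the cyclopropyl member's by +2.9 kcal/mol; the gap, the cyclopropyl member's barrier less the dimethylcarbamoyl member's, goes from +3.7 kcal/mol to +3.4 kcal/mol: a move of 0.3 kcal/mol.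

Across 107 counted pairs of 124 reactions in this class, a gap moves by 0.3 kcal/mol in the median where a barrier moves by 3.3 kcal/mol (sizes alone), and by 0.5 kcal/mol or less in eight pairs of ten; among the 56 pairs with a called gap at B3LYP-D3(BJ)/def2-SVP the order is the same at B3LYP-D3(BJ)/def2-TZVP for 52, the other way round for none and too close to call for 4; the count holds this pair too.

If a further pair of this class is in question, the gap at B3LYP-D3(BJ)/def2-TZVP is usually found within 0.5 kcal/mol of the gap at B3LYP-D3(BJ)/def2-SVP; against a gap's 0.3 kcal/mol, a barrier's own median move is 3.3 kcal/mol: twice as much or more; the 0.5 kcal/mol comes from the spread of the gaps' moves and holds nothing of the error of either level.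

Here the gap moves by 0.3 kcal/mol and so lies within the 0.5 kcal/mol that eight of ten keep; the order of the two holds, with the dimethylcarbamoyl member the lower at B3LYP-D3(BJ)/def2-SVP as at B3LYP-D3(BJ)/def2-TZVP.

How often such an estimate holds was counted on some computed cases of the class; for further cases it may hold less often.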